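`CC[C:5](C(=O)OC)=[N+:9]=[N-:3].FC(F)[C:1]#[CH:8]`

Can you walk me through this step, from the drawn structures along its path?

Start with the ring of five atoms in which the bonds change, C5, N9, N3, C1 and C8, all labelled in this reaction: `CC[C:5](C(=O)OC)=[N+:9]=[N-:3].FC(F)[C:1]#[CH:8]>>CC[C@:5]1(C(=O)OC)[N:9]=[N:3][C:1](C(F)F)=[CH:8]1`. In the diazo compound on the left, C5 carries an ethyl group and a methyl ester group and is bonded to N9, which is bonded in turn to the terminal nitrogen N3. N9 bears the formal positive charge and N3 the formal negative charge. In the alkyne, C1 carries the difluoromethyl group, and C8 is the terminal carbon with its hydrogen. Two bonds form, C5-C8 and N3-C1, and these close the ring. Read round it on the right: C5, N9, N3, C1, C8, and back to C5. C5-N9 is drawn double on the left and single on the right. C8-C1 is drawn triple on the left and double on the right. The ester group stays on C5, the difluoromethyl group stays on C1, and C8 keeps its hydrogen.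

The step drawn here, read from left to right, is a 1,3-dipolar cycloaddition of a diazo compound to an alkyne.

The rest comes from the calculation. Unless something else is named, barriers are counted from the complex of the two partners and given in electronic energy, in the gas phase, at B3LYP-D3(BJ)/def2-SVP. Charges are IAO charges and bond orders are Wiberg bond orders in the IAO basis. The path has a single stage.

Keep your eye on C5-C8 and N3-C1. At 25% of the stretch of the path in which the bonds change, the electronic energy at B3LYP-D3(BJ)/def2-SVP in the gas phase is 17.1 kcal/mol above the complex of the two partners, with C5-C8 at 2.30 Å (bond order 0.20), N3-C1 at 2.39 Å (0.16).

Where does the transition state lie? 34% of the stretch of the path in which the bonds change lies before the transition state.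

How high does it stand? The calculation gives a barrier of 18.2 kcal/mol at B3LYP-D3(BJ)/def2-SVP in the gas phase, in electronic energy, above the complex of the two partners. Beside it stands a barrier of 18.9 kcal/mol at ωB97M-V/def2-TZVP//B3LYP-D3(BJ)/def2-SVP in the gas phase, in electronic energy, above the complex of the two partners.

How far have the bond changes come at that point? Judged by how far the bond changes have come at the transition state, 28% on average (under 40% early, over 60% late), the transition state is early; the per cent of the stretch says where it lies on the way, which is another measure.

The optimised transition state is s-trans: the oxygen of the carbonyl group on C5 lies on the side of its bond to C5 away from the double bond C5-N9.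

Then look again at C5-C8 and N3-C1, beyond the transition state. At 76% of the stretch of the path in which the bonds change, the electronic energy at B3LYP-D3(BJ)/def2-SVP in the gas phase is 8.9 kcal/mol below the complex of the two partners, with C5-C8 at 1.69 Å (bond order 0.87), N3-C1 at 1.84 Å (0.77). The path goes on beyond the point at 76% of that stretch: the energy there is still 32.3 kcal/mol above the minimum at the product end of the path. The whole step has a -41.2 kcal/mol reaction energy at B3LYP-D3(BJ)/def2-SVP in the gas phase, in electronic energy, between the minima at the two ends of the path.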